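What does the step `C1CC(/[N:7]=[CH:5]/[CH:9]=[CH:6]\[CH3:2])C1>>C1CC([NH:7]/[CH:5]=[CH:9]\[CH:6]=[CH2:2])C1` change, and how high is its barrier? In `[CH3:2]/[CH:6]=[CH:9]\[CH:5]=[N:7]\C1CCC1`, N7 bears a cyclobutyl group and is double-bonded to C5, while C2 is a methyl carbon on C6, and H2 is one of its three hydrogens. The step drawn here, read from left to right, is a [1,5] sigmatropic shift of hydrogen from a methyl group, cis to the imine carbon and facing the lone pair of nitrogen, to the nitrogen of a 1-azadiene, giving a dienamine. C5, C9 and C6 each carry one hydrogen and link N7 to C2 in an unbranched chain, with a double bond between C9 and C6, across which C5 and C2 stand cis. The H2-C2 bond breaks and the new H2-N7 bond forms. C2-C6 rises to a double bond and C9-C5 rises to a double bond. C6-C9 drops to a single bond and C5-N7 drops to a single bond. In `[CH2:2]=[CH:6]/[CH:9]=[CH:5]\[NH:7]C1CCC1`, N7 now bears the former H2 and C2 is a terminal methylene carbon, with N7 and C6 cis across C9-C5. Geometries from B3LYP-D3(BJ)/def2-SVP; on them electronic energies in the gas phase, barriers from the reactant at its lowest located minimum. 27.0 kcal/mol at B3LYP-D3(BJ)/def2-SVP, 29.4 kcal/mol at B3LYP-D3(BJ)/def2-TZVP: this step's barrier moves by +2.4 kcal/mol between the two. The median move among 193 steps of its class computed alike is +1.8 kcal/mol; between +1.5 kcal/mol and +2.7 kcal/mol fall eight of ten moves: this step lies inside that span. To estimate the barrier at B3LYP-D3(BJ)/def2-TZVP of a next step computed alike, take its barrier at B3LYP-D3(BJ)/def2-SVP, add the median of the class and keep 0.9 kcal/mol as allowance; eight of ten or more of the counted steps lay inside. This step's own barriers, 27.0 kcal/mol at B3LYP-D3(BJ)/def2-SVP and 29.4 kcal/mol at B3LYP-D3(BJ)/def2-TZVP, differ by 2.4 kcal/mol; the median puts the sum at 28.8 kcal/mol, a distance of 0.6 kcal/mol: within the allowance. This step is not among the 193 steps counted.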